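`COc1ccc([C@H:5]([CH2:3][CH:6]=[CH2:8])[CH:2]=[CH2:4])cc1`

In the reactant, C5 carries a hydrogen, a methoxyphenyl ring and the vinyl group of C2 and C4. Next to it stands the methylene carbon C3, which carries the vinyl group of C6 and C8. The bond C3-C5 therefore joins the aryl-bearing carbon to a plain methylene group, and the two far ends, C4 and C8, are methylene ends that bear hydrogen alone. The six atoms C4, C2, C5, C3, C6 and C8 form an open chain. The step as drawn is `COc1ccc([C@H:5]([CH2:3][CH:6]=[CH2:8])[CH:2]=[CH2:4])cc1>>COc1ccc(/[CH:5]=[CH:2]/[CH2:4][CH2:8][CH:6]=[CH2:3])cc1`. As drawn, from left to right, this step is a Cope rearrangement.

Read from the drawing, C8-C4 forms and C3-C5 breaks. C8-C6 and C2-C4 drop to a single bond, while C6-C3 and C5-C2 rise to a double bond. The aryl ring stays on C5 and so ends up on a double bond.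

From these structures one would expect the bond changes to be coupled, with no intermediate and a single stage on the path. The forecaster reasoned that the aryl group on C5 would weaken C3-C5, and it reasoned that C3-C5 should therefore change before C8-C4. The forecaster expected a central transition state because the benefit of conjugation with the aryl ring should come only late and bond making should still be incomplete there. The forecaster assumed that aryl stabilisation of the breaking bond would bring the barrier somewhat below that of the unsubstituted parent.

In the calculation the transition state is a chair: the six atoms of the ring in which the bonds form and break lie roughly as in the chair form of cyclohexane. The setting, unless another is named: electronic energy, B3LYP-D3(BJ)/def2-SVP, the gas phase, with a barrier measured from the minimum at the reactant end of the path. For what follows, the charges are IAO charges and the bond orders are of Wiberg's kind, in the IAO basis. Two distances are worth following along the path, C8-C4 and C3-C5. 24% of the way along the stretch of the path in which the bonds change, the electronic energy at B3LYP-D3(BJ)/def2-SVP in the gas phase lies 19.4 kcal/mol above the minimum at the reactant end of the path; C8-C4 measures 2.44 Å (bond order 0.13), C3-C5 measures 1.83 Å (0.76).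

Where does the transition state lie? 49% of the stretch of the path in which the bonds change lies before the transition state. The blind forecast that the transition state would be central holds: judged by how far the bond changes have come at the transition state, 47% on average (under 40% early, over 60% late), the transition state is central; the per cent of the stretch says where it lies on the way, which is another measure.

Do C3-C5 and C8-C4 change together or one after the other? C3-C5 is half changed at 46% of the stretch of the path in which the bonds change, and C8-C4 is half changed at 56% of that stretch. The blind forecast that C3-C5 would change before C8-C4 along the path has the numbers leaning in its favour: they put C3-C5 ahead, though not by enough on every measure for a firm call.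

In how many stages does the path run? The forecast that the path would run in one stage holds: the path runs in one stage.

How high is the saddle point? The climb comes out as a barrier of 34.9 kcal/mol at ωB97M-V/def2-TZVP//B3LYP-D3(BJ)/def2-SVP in the gas phase, in electronic energy, above the minimum at the reactant end of the path. The path's own profile shows a barrier of 27.4 kcal/mol at B3LYP-D3(BJ)/def2-SVP in the gas phase, in electronic energy, above the minimum at the reactant end of the path. The blind forecast of 30.0 kcal/mol for the barrier in electronic energy above the minimum at the reactant end of the path at B3LYP-D3(BJ)/def2-SVP in the gas phase lies 2.6 kcal/mol over the calculated value.

The pair C8-C4 and C3-C5 comes up once more on the far side of the saddle point. 98% of the way along the stretch of the path in which the bonds change, the electronic energy at B3LYP-D3(BJ)/def2-SVP in the gas phase lies 4.6 kcal/mol above the minimum at the reactant end of the path; C8-C4 measures 1.61 Å (bond order 0.93), C3-C5 measures 2.56 Å (0.05). At 98% of that stretch the path is not yet at its end: the energy there lies 11.0 kcal/mol above the minimum at the product end of the path. The calculation gives a reaction energy of -6.4 kcal/mol at B3LYP-D3(BJ)/def2-SVP in the gas phase, in electronic energy, between the minima at the two ends of the path.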